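`Fc1ccccc1[C:2]#[N+:7][S-:8].FC(F)(F)[C:6]#[CH:5]>>Fc1ccccc1-[c:2]1[n:7][s:8][cH:5][c:6]1C(F)(F)F`

`CC(C)(C)[C:2]#[N+:7][S-:8].FC(F)(F)[C:6]#[CH:5]>>CC(C)(C)[c:2]1[n:7][s:8][cH:5][c:6]1C(F)(F)F`

Read from left to right, both reactions drawn here are of one class: each is a 1,3-dipolar cycloaddition of a nitrile sulfide to an alkyne.

In both reactions the alkyne partner is the same molecule, a terminal alkyne in which C5 carries hydrogen and C6 carries the trifluoromethyl group. The three-atom unit of the nitrile sulfide is also common to both: C2 is triply bonded to N7, and N7 is singly bonded to S8, with a formal positive charge on N7 and a formal negative charge on S8. Two bonds form in each reaction. C2-C6 joins the nitrile sulfide carbon to the alkyne carbon that bears the trifluoromethyl group, and S8-C5 joins sulfur to the alkyne carbon that bears hydrogen. No bond is drawn as breaking: C2-N7 and C6-C5, triple bonds in the reactants, stand as ring bonds in the product.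

The one group that differs sits directly on C2, an atom that takes on a new bond. In the 2-fluorophenyl member, C2 carries a benzene ring with fluorine on the ring carbon next to the one bonded to C2. In the tert-butyl member, C2 carries a quaternary carbon with three methyl groups. Each product has a five-membered ring made up of C2, N7, S8, C5 and C6, with nitrogen and sulfur as neighbours. The varied group stays on C2, the trifluoromethyl group on C6 and the hydrogen on C5.

All barriers here are electronic energies from one level, B3LYP-D3(BJ)/def2-SVP; the zero of both barriers is the separated molecules; two barriers that lie 1.0 kcal/mol or less apart count as too close to call; the energies in both media rest on the geometries optimised in the gas phase.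

In the gas phase the barrier is 2.8 kcal/mol for the 2-fluorophenyl member and 2.4 kcal/mol for the tert-butyl member; at 0.4 kcal/mol apart the two are too close to call.

For the 2-fluorophenyl member the barrier in a conductor-like polarizable continuum model of acetonitrile is 5.3 kcal/mol, for the tert-butyl member it is 7.0 kcal/mol; the 2-fluorophenyl member's is the lower by 1.7 kcal/mol.

The barriers move by +2.5 kcal/mol for the 2-fluorophenyl member and by +4.6 kcal/mol for the tert-butyl member between the gas phase and the conductor-like model of acetonitrile; with its sign, as the tert-butyl member's barrier less the 2-fluorophenyl member's, the gap reads -0.4 kcal/mol and then +1.7 kcal/mol: a move of 2.1 kcal/mol.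

Among 383 counted pairs that 291 reactions of the class form, a barrier's move has a median size of 2.4 kcal/mol, a gap's move one of 0.2 kcal/mol, and eight of ten gaps move by no more than 0.6 kcal/mol; taken over the 134 pairs whose gap is called in the gas phase: the same order in the conductor-like model of acetonitrile in 101, the other order in none, too close to call in 33; this pair is one of those counted.

When a further pair of the class is taken up, take the gap in the gas phase as the estimate of the gap in the conductor-like model of acetonitrile, usually to within 0.6 kcal/mol; against a gap's 0.2 kcal/mol, a barrier's own median move is 2.4 kcal/mol: twice as much or more; how true the continuum model is lies outside these numbers.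

For this pair the gap's move is 2.1 kcal/mol: beyond the 0.6 kcal/mol that covers eight cases of ten; too close to call in the gas phase, the pair's order is called in the conductor-like model of acetonitrile: the 2-fluorophenyl member has the lower barrier.

How often such an estimate holds was counted on some computed cases of the class; for further cases it may hold less often.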